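Which bonds have to be made and broken in `C[C:5](=[CH2:2])[C:1](c1cc(F)cc(F)c1)=[N+:8]=[N-:9]>>C[C:5]1=[C:1](c2cc(F)cc(F)c2)[N:8]=[N:9][CH2:2]1`? The drawing breaks none and makes one: C2-N9, between the methylene end of the alkene and the terminal nitrogen of the diazo group.

As drawn, from left to right, this step is a 1,5-electrocyclisation of a vinyldiazo compound to a 3H-pyrazole.

What sits at the reacting atoms? C5 bears a methyl group and is double-bonded to C2, a methylene carbon with two hydrogens. C1 is joined to C5 and bears a phenyl ring with fluorine at both meta positions. C1 also bears the diazo group, with N8 next to it and N9 at the end; N8 is drawn with a positive formal charge and N9 with a negative one.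

What happens to the carbon skeleton? C2-C5 drops to a single bond, and C5-C1 rises to a double bond, while the adjoining C1-N8 drops to a single bond.

What is new in the product? It is a five-membered ring of C5, C1, N8, N9 and C2, closed through C2-N9. C2 now bears N9 and two hydrogens, and N8 and N9 carry no formal charge.

Barriers from the reactant at its lowest located minimum, in electronic energy, in the gas phase, on geometries optimised at B3LYP-D3(BJ)/def2-SVP. 23.9 kcal/mol at B3LYP-D3(BJ)/def2-SVP, 25.1 kcal/mol at ωB97M-V/def2-TZVP: this step's barrier moves by +1.2 kcal/mol between the two. The median move among 99 steps of its class computed alike is +0.7 kcal/mol; between -0.3 kcal/mol and +1.2 kcal/mol fall eight of ten moves: this step lies at the upper edge of that span. The median move of the class, +0.7 kcal/mol, falls short of the allowance in size, so the allowance weighs more; the ωB97M-V/def2-TZVP barrier of a next step computed alike is estimated from its B3LYP-D3(BJ)/def2-SVP barrier by adding the class's median, and 1.0 kcal/mol is the allowance: among the steps counted the allowance covered eight of ten or more. By themselves this step's two barriers differ by 1.2 kcal/mol; once the median is added the distance is 0.5 kcal/mol (the sum: 24.6 kcal/mol): within the allowance. This step is one of the 99 steps counted.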